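The reaction is `CC[C:8]1=[CH:9][CH:3]=[CH:1]C1.c1coc([CH:5]=[O:4])n1>>CC[C@:8]12C[C@H:1]([CH:3]=[CH:9]1)[O:4][C@H:5]2c1ncco1`. An ethyl group sits on C8, and a ring methylene group joins C8 to C1, which carries one hydrogen. C5 is an aldehyde carbon: it carries one hydrogen and an oxazole ring, and it is double-bonded to O4. Partner A is `CC[C:8]1=[CH:9][CH:3]=[CH:1]C1`, which bears C1, C3, C8 and C9, and partner B is `[O:4]=[CH:5]c1ncco1`, which bears O4 and C5. The step drawn here, read from left to right, is a hetero-Diels-Alder reaction of a diene with a heterodienophile. The drawn structures require two new bonds, C8-C5 and C1-O4. C5-O4, C8-C9 and C3-C1 each drop to a single bond, and C9-C3 rises to a double bond. Throughout, the charges are IAO charges and the bond orders are of Wiberg's kind, in the IAO basis, at B3LYP-D3(BJ)/def2-SVP. How long are the new bonds at the saddle point, how far has each come, and which partner gives electrons?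

At the transition state the reacting atoms form a ring of six atoms, with exo geometry. The optimised structure has 2.08 Å for C8-C5 and 1.93 Å for C1-O4 at the transition state. The path closes with a C8-C5 distance of 1.59 Å at the product end of the path and a C1-O4 distance of 1.46 Å. As for progress, C8-C5 stands at 50% of its change in bond order at the transition state, and C1-O4 stands at 48% of its change in bond order. Along the path C8-C5 and C1-O4 change together, and along the path the bonds change in one stage. Where does this structure lie between the two ends? The saddle point is central. Does the imaginary motion stretch both bonds? The saddle point has a single imaginary frequency of 501i cm-1, and of the stretching of the two forming bonds in the imaginary mode, C8-C5 makes up 50%. Now the direction of electron flow: the gap from the HOMO of partner A to the LUMO of partner B at B3LYP-D3(BJ)/def2-SVP, 3.4 eV, is smaller than the gap from the HOMO of partner B to the LUMO of partner A at B3LYP-D3(BJ)/def2-SVP, 7.0 eV, and partner A has given up 0.31 e of charge at the transition state.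

How high is the climb, and where does the step end? The setting, unless another is named: electronic energy, M06-2X/def2-TZVP//B3LYP-D3(BJ)/def2-SVP, the gas phase, with a barrier measured from the separated molecules. The calculation gives a barrier of 18.3 kcal/mol at M06-2X/def2-TZVP//B3LYP-D3(BJ)/def2-SVP in the gas phase, in electronic energy, above the separated molecules. The step ends with a -12.0 kcal/mol reaction energy at M06-2X/def2-TZVP//B3LYP-D3(BJ)/def2-SVP in the gas phase, in electronic energy, between the separate, relaxed molecules of the two sides.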